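Student: How high is the barrier for opening this ring, and what does the transition state look like?

Let us begin with what a forecaster thought on seeing only the structures. The forecaster pictured the lone pair on the carbanion carbon pushing into the neighbouring double bond and expelling the positively charged nitrogen. The forecaster reasoned that this nitrogen should be an excellent leaving group, since its departure would cancel both formal charges at once. The product would then be neutral and acyclic, and the forecaster expected the step to run strongly downhill. On that ground the forecaster argued that the transition state should look like the reactant, with an early position on the path. The carbanion was expected to need hardly any reorganisation. The forecaster thought that the breaking bond would have to stretch only moderately from its single-bond value. The forecaster pictured the reactant as a shallow well and guessed a small barrier out of it.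

Now look at the structures yourself. The reactant is `[H]/[C-:5]=[C:2]1\CNC(C)=[NH+:3]1`, a ring of five atoms in which N3 bears the positive formal charge and C5, outside the ring, bears the negative one. The product is `[H]/[N:3]=C(\C)NC[C:2]#[CH:5]`, an open chain that ends in a triple bond. The N3-C2 bond breaks, and that opens the ring. The link from C2 to C5 is drawn double on the left and triple on the right.

How long is the ring bond, and how far has it stretched at the saddle point? The calculation gives N3-C2 at 1.46 Å at the reactant end of the path, and then N3-C2 at 1.79 Å at the transition state. To read how much bonding is left we need a convention: bond orders are Wiberg bond orders in the IAO basis and charges are IAO charges, at B3LYP-D3(BJ)/def2-SVP. The saddle point shows a bond order of 0.51 for N3-C2 at the transition state and a bond order of 2.38 for C2-C5. On this scale, N3-C2 stands at 45% of its change in bond order. The charge on the leaving nitrogen can be read at both places: the calculation gives a charge of -0.20 e on N3 at the reactant end of the path and a charge of -0.35 e on N3 at the transition state. As for the course of the path, the path has a single stage.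

Then the energies, again with a convention: what follows is electronic energy at ωB97M-V/def2-TZVP on geometries from B3LYP-D3(BJ)/def2-SVP in the gas phase wherever nothing else is named, with each barrier counted from the minimum at the reactant end of the path. For the climb out of the ring the calculation gives a barrier of 7.1 kcal/mol in electronic energy above the minimum at the reactant end of the path at ωB97M-V/def2-TZVP//B3LYP-D3(BJ)/def2-SVP in the gas phase. For the whole step it gives a reaction energy of -29.4 kcal/mol in electronic energy between the minima at the two ends of the path at ωB97M-V/def2-TZVP//B3LYP-D3(BJ)/def2-SVP in the gas phase.

That leaves the guesses, one at a time. On the length of the breaking bond: the blind forecast of 1.85 Å for N3-C2 at the transition state came out 0.06 Å too long, which counts as a hit. On the height of the climb: the blind forecast of 6.0 kcal/mol for the barrier in electronic energy above the minimum at the reactant end of the path at ωB97M-V/def2-TZVP//B3LYP-D3(BJ)/def2-SVP in the gas phase came out 1.1 kcal/mol too low, which counts as a hit. On where the saddle point lies along the path: the blind forecast that the transition state would be early does not hold: the transition state is central.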